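On the left, the nitrone `C=C/[CH:8]=[N+:5](/C)[O-:6]` has a vinyl group on C8 and a methyl group on N5, with a positive formal charge on N5 and a negative one on O6. Its partner, the imine `C/[CH:9]=[N:4]/C`, has a methyl group on C9 and another on N4, and C8 and C9 each also bear one hydrogen. On the right stands a single molecule, `C=C[C@@H:8]1[N:5](C)[O:6][C@H:9](C)[N:4]1C`. The step drawn here, read from left to right, is a 1,3-dipolar cycloaddition of a nitrone to an imine.

The ends of the nitrone's three-atom unit, C8 and O6, meet the two atoms of the imine's double bond: C8-N4 is a new bond, and O6-C9 is a new bond. C8-N5 drops to a single bond, and N4-C9 drops to a single bond; these two double bonds are what is gone from the left side. The product is a five-membered ring of O6, N5, C8, N4 and C9, and it carries no formal charges. C8 now bears N5, N4, the vinyl group and one hydrogen; C9 bears O6, N4, its methyl group and one hydrogen. Both carbons are stereocentres as drawn, and N4 is bonded to three carbons.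

Reaction energies are differences between the separate, relaxed molecules of the two sides; the two levels differ in how the energy is computed, not in the structures: the geometries are those of B3LYP-D3(BJ)/def2-SVP; the comparison is of electronic energies in the gas phase. From B3LYP-D3(BJ)/def2-SVP to ωB97M-V/def2-TZVP this step's reaction energy goes from -15.0 kcal/mol to -20.7 kcal/mol: the reaction energy shifts by -5.7 kcal/mol. Over 73 counted steps of this class, the shift has its median at -2.9 kcal/mol; -5.4 kcal/mol to -1.5 kcal/mol holds eight of ten; this step is among those counted and lies under that span. For a further step of this class, take 2.9 kcal/mol off the value at B3LYP-D3(BJ)/def2-SVP, and the result estimates that step's reaction energy at ωB97M-V/def2-TZVP, usually to within 2.5 kcal/mol, that span's farthest reach from its median; what the margin covers is the shift's spread among the counted steps, not the error of either level. On this step: -15.0 kcal/mol less 2.9 kcal/mol gives -17.9 kcal/mol, against -20.7 kcal/mol at ωB97M-V/def2-TZVP; the difference, 2.8 kcal/mol, is outside the margin.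

How often such an estimate holds was counted on some computed cases of the class; for further cases it may hold less often.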